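Student: What has to happen in `[H]/N=[C:2](/C)[N@@H+:4](C=C)[O-:9]>>[H]/N=[C:2](/C)[O:9][NH:4]C=C`, and what does its barrier come to in two kinds of calculation?

Tutor: One bond has to be made, C2-O9, and one has to be broken, N4-C2. A class here gathers steps in which the same bonds change; in this step a carbon-oxygen bond forms and a carbon-nitrogen bond breaks; its fellow members are steps that start from one molecule, from a public data set, recomputed here. In the steps of one class the same bonds change and the same ones share an atom; the members have at most 10 non-hydrogen atoms.

Take the reactant atom by atom. It is a small open-chain molecule with two formal charges on neighbouring atoms. N4 carries the positive charge and four substituents: a hydrogen, a vinyl group, O9 and C2. O9 carries the negative charge, and its sole bond runs to N4. C2 has three neighbours: a methyl group, N4, and an unlabelled nitrogen joined to it by a double bond, and that nitrogen bears one hydrogen. C2 and O9 are both bonded to N4, so the new bond joins two neighbours of the same nitrogen. In the product, O9 is a neutral oxygen bridging C2 and N4. C2 now bears O9 where it bore N4, and N4, with three substituents left, carries no charge.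

Counted from the minimum at the reactant end of the path: electronic energies, gas phase, geometries from B3LYP-D3(BJ)/def2-SVP throughout. +1.0 kcal/mol: by so much this step's barrier moves from B3LYP/def2-SVP, 15.5 kcal/mol, to B3LYP-D3(BJ)/def2-SVP, 16.5 kcal/mol. Eight of ten of the 145 steps of its class computed alike show a move between +0.2 kcal/mol and +1.2 kcal/mol, with a median of +0.8 kcal/mol: this step lies inside that span. In eight of ten or more of these steps the class's median, added to the barrier at B3LYP/def2-SVP, gave the barrier at B3LYP-D3(BJ)/def2-SVP to within 0.6 kcal/mol: on a next step of the class computed alike allow for that much. With nothing added this step's barriers at B3LYP/def2-SVP and at B3LYP-D3(BJ)/def2-SVP lie 1.0 kcal/mol apart; the sum with the median, 16.3 kcal/mol, is 0.2 kcal/mol off, within the allowance. This step is one of the 145 steps counted.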